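What did the forecaster think on seeing these two structures? The forecaster thought of a migration: the imine carbon should leave one end of a three-carbon allyl unit and attach itself at the other. Let me put the structures in front of you. The reactant is `[H]/N=[C:6](/C)[C:5](C)(C=O)[CH:7]=[CH2:1]` and the product is `[H]/N=[C:6](/C)[CH2:1]/[CH:7]=[C:5](\C)C=O`. In the reactant C6 is bonded to C5, a carbon that also holds a methyl group, an aldehyde group and the vinyl group made of C7 and C1. In the product C6 is bonded to C1. So C6-C5 breaks and C1-C6 forms. Between the two drawings C5-C7 rises to a double bond, and C1-C7 drops to a single bond. Count the reacting atoms and you find four, and at the saddle point they make a ring of four.

How hard would such a shift be? The forecaster reasoned that a carbon bridging both allyl ends in a four-membered arrangement would overlap poorly with each of them. It reasoned that the imine group on the migrating carbon and the aldehyde group on the allyl fragment should each stabilise some radical-like character, so the barrier was expected to stay demanding yet below that of a purely hydrocarbon case. And where would the saddle point lie? The forecaster argued that the conjugated product should pull it toward the reactant side, but it held that the near-symmetric nature of the shift would keep both partial bonds long and alike. It guessed the forming bond to be a little longer than the breaking one, and it judged the transition state to be central.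

Now to the calculation, geometry before energy. The saddle point shows C1-C6 at 2.47 Å and C6-C5 at 2.53 Å at the transition state. So the guess that the forming bond would be a little longer than the breaking one does not hold: it is slightly shorter. A word on terms: by bond order is meant the Wiberg bond order in the IAO basis, by charge the IAO charge, at B3LYP-D3(BJ)/def2-SVP on the data set's geometries. On how far each bond has come: C1-C6 stands at 18% of its change in bond order at the transition state, and C6-C5 stands at 89% of its change in bond order. You can also take the two as a pair: on average the two forming and breaking bonds stand at 53% of their change in bond order.

How high is the climb? You need the convention before any energy: barriers are counted from the reactant as the data set optimised it on its own; unless something else is named they are given in electronic energy, in the gas phase, at B3LYP-D3/TZVP. The energies are the RGD1 data set's own, at B3LYP-D3/TZVP; the set assigned the saddle point to this reaction with a trained classifier and reports no path followed from it at a DFT level; bond orders and charges are ours, at B3LYP-D3(BJ)/def2-SVP on the data set's geometries. For the forward step the calculation gives a barrier of 54.8 kcal/mol in electronic energy at B3LYP-D3/TZVP in the gas phase (above the reactant as the data set optimised it on its own). Between the two sides it gives a reaction energy of -9.5 kcal/mol in electronic energy at B3LYP-D3/TZVP in the gas phase (between the molecules of the two sides, each as the data set optimised it on its own). For the way back it gives a reverse barrier of 64.4 kcal/mol in electronic energy at B3LYP-D3/TZVP in the gas phase (above the product as the data set optimised it on its own).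

Now go through the guesses with me, one at a time. On the height: the blind forecast of 43.0 kcal/mol for the barrier in electronic energy at B3LYP-D3/TZVP in the gas phase (above the reactant as the data set optimised it on its own) came out 11.8 kcal/mol too low. On the forming bond: the blind forecast of 2.25 Å for C1-C6 at the transition state came out 0.22 Å too short. On the breaking bond: the forecast of 2.15 Å for C6-C5 came out 0.38 Å too short. On the place of the saddle point: the blind forecast that the transition state would be central holds: the saddle point is central.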